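The forecaster had the drawn structures and the list of bonds that change. It also knew the level and the medium. It had no number from the calculation, no energy and no length. I start from the same place.

The step as drawn: `CC(=O)N(C)[C:4]1=[C:6](C)[C:8](=[O:2])[C:1](=[O:10])[O:5]1>>CC(=O)N(C)[C:4]([C:6](C)=[C:8]=[O:2])=[O:5].[C-:1]#[O+:10]`.

As drawn, from left to right, this step is a loss of carbon monoxide from a furan-2,3-dione to an alpha-oxoketene.

I read the reactant `CC(=O)N(C)[C:4]1=[C:6](C)[C:8](=[O:2])[C:1](=[O:10])[O:5]1` atom by atom. The ring has five members: C4, C6, C8, C1 and O5. C1 stands between O5 and C8 and carries O10 as a carbonyl oxygen. C8 carries O2. C4 carries a nitrogen, and that nitrogen bears an acetyl group and a methyl group. C6 carries a methyl group too. C4 and C6 share the ring double bond.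

Now the products. C1 and O10 depart as `[C-:1]#[O+:10]`. The rest opens to `CC(=O)N(C)[C:4](=[O:5])[C:6](C)=[C:8]=[O:2]`. Two ring bonds break: O5-C1 and C1-C8. O5-C4 rises to a double bond. C8-C6 rises to a double bond. C6-C4 drops to a single bond. C1-O10 rises to a triple bond.

Next, the reasoning from the structures alone. The forecaster reasoned that two bonds must weaken in the same transition state, so the step should be accessible but not easy. The forecaster thought the amide nitrogen on C4 would push electron density into the ring double bond. That push should stabilize the carbonyl developing at C4 and, the forecaster mistakenly thought, negative character developing at C8; in fact the push puts density on C6 and O2, and C8 becomes the ketene's electron-poor central carbon. The methyl on C6 was thought to be a mild donor. The forecaster concluded that this push-pull arrangement would lower the barrier relative to an unsubstituted ring.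

The forecaster expected O5-C1 to be stretched further than C1-C8 at the transition state. It reasoned that O5 would be the better leaving partner for C1, because its lone pairs could begin to delocalize toward C4. It thought that C1-C8 would keep some bonding during the turn of C8 toward a linear ketene. It judged that both bonds would be beyond their normal lengths and short of broken. The forecaster reasoned that the ketene geometry would be only partly developed. It concluded that the transition state would be central.

Now the calculation, one item at a time. I begin with the height of the step. The level is ωB97X-D/def2-TZVP//B3LYP-D3(BJ)/def2-SVP in the gas phase and the energies are given in electronic energy, unless something else is named; a barrier is counted from the minimum at the reactant end of the path. The calculation gives a 29.4 kcal/mol barrier in electronic energy above the minimum at the reactant end of the path at ωB97X-D/def2-TZVP//B3LYP-D3(BJ)/def2-SVP in the gas phase. The blind forecast of 31.0 kcal/mol for the barrier in electronic energy above the minimum at the reactant end of the path at ωB97X-D/def2-TZVP//B3LYP-D3(BJ)/def2-SVP in the gas phase was 1.6 kcal/mol too high, which counts as a hit. For the whole step I note a 13.1 kcal/mol reaction energy in electronic energy between the minima at the two ends of the path at ωB97X-D/def2-TZVP//B3LYP-D3(BJ)/def2-SVP in the gas phase.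

Now the geometry. The saddle point on this path has a single imaginary frequency of 242i cm-1. I take the ring oxygen's bond to C1 and write down O5-C1 at 1.40 Å at the reactant end of the path. Then I write down O5-C1 at 2.12 Å at the transition state. The forecast of 2.05 Å for O5-C1 was 0.07 Å too short, which counts as a hit.

On to the other breaking bond. I note C1-C8 at 1.55 Å at the reactant end of the path, then C1-C8 at 2.07 Å at the transition state. The forecast of 1.90 Å for C1-C8 was 0.17 Å too short.

I turn to the bonding. Charges are IAO charges and bond orders are Wiberg bond orders in the IAO basis, at B3LYP-D3(BJ)/def2-SVP. The two breaking bonds show O5-C1 with a bond order of 0.21 at the transition state and C1-C8 with a bond order of 0.36. At the transition state, C1-C8 is less advanced than O5-C1. O5-C1 has covered 79% of the way to its product bond order at the transition state. C1-C8 has covered 59% of the way to its product bond order.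

Elsewhere in the ring I find O5-C4 with a bond order of 1.55, C8-C6 with a bond order of 1.44 and C6-C4 with a bond order of 1.15. The two terminal carbon-oxygen bonds show C1-O10 with a bond order of 2.41 and C8-O2 with a bond order of 1.93.

Then the motion itself. O5-C1 makes up 31% of the stretching of the two breaking bonds in the imaginary mode. C1-C8 makes up 69% of the stretching of the two breaking bonds in the imaginary mode. Along the path the bonds change in one stage, with a synchronicity of 0.85 at the transition state.

What kind of transition state is this? On average the two breaking bonds stand at 69% of their change in bond order at the transition state. The blind forecast that the transition state would be central does not hold: this is a late transition state.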